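At the reactant end of the path two separate molecules face each other, and every bond is still as drawn. One partner is `[CH:7]#[N+:8][O-:4]`, a chain of three heavy atoms in which C7 is triply bonded to a positively charged N8, and N8 carries the negatively charged O4. The other is `CC/[CH:3]=[CH:1]/[N+](=O)[O-]`, an alkene whose C3 bears an ethyl group and whose C1 bears a nitro group. The product `CC[C@H:3]1[CH:7]=[N:8][O:4][C@@H:1]1[N+](=O)[O-]` is a five-membered ring. Reading the two sides against each other gives the bookkeeping: C7-C3 forms, O4-C1 forms, C7-N8 drops to a double bond, and C3-C1 drops to a single bond. The whole change is written as `[CH:7]#[N+:8][O-:4].CC/[CH:3]=[CH:1]/[N+](=O)[O-]>>CC[C@H:3]1[CH:7]=[N:8][O:4][C@@H:1]1[N+](=O)[O-]`.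

The drawn structures leave several things open. Where do the two ends of the three-atom chain stand relative to the alkene carbons when the bond changes set in? How high is the barrier, and where on the path does the transition state lie? Do the carbon-carbon and the carbon-oxygen bond close together, or one after the other?

Two conventions are needed for what comes next. On the energies, unless something else is named, an energy here is an electronic energy at B3LYP-D3(BJ)/def2-SVP in the gas phase, and a barrier is counted from the complex of the two partners. On the bonding, charges are IAO charges and bond orders are Wiberg bond orders in the IAO basis.

The place to look at the start of the stretch is the pair of gaps between the two molecules, one at the carbon end and one at the oxygen end of the chain. In the calculation, 2% into the stretch of the path in which the bonds change, the electronic energy at B3LYP-D3(BJ)/def2-SVP in the gas phase stands at 8.0 kcal/mol above the complex of the two partners; C7-C3 is 2.53 Å long (bond order 0.07), O4-C1 is 2.60 Å long (0.05).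

The next matter is the top of the profile, where the reacting atoms form a ring of five atoms. The computed path passes over a 14.3 kcal/mol barrier in electronic energy above the complex of the two partners at B3LYP-D3(BJ)/def2-SVP in the gas phase. A single-point energy on the same geometries yields a 17.6 kcal/mol barrier in electronic energy above the complex of the two partners at ωB97M-V/def2-TZVP//B3LYP-D3(BJ)/def2-SVP in the gas phase. As to its location, the transition state lies at 30% of the stretch of the path in which the bonds change.

The question of sequence concerns the two contacts that close the ring. According to the computed bond orders, along the path O4-C1 lags behind C7-C3.

What remains is the product end, where the same two distances are to be read again, now as members of the ring. There, 98% into the stretch of the path in which the bonds change, the electronic energy at B3LYP-D3(BJ)/def2-SVP in the gas phase stands at 30.7 kcal/mol below the complex of the two partners; C7-C3 is 1.52 Å long (bond order 0.98), O4-C1 is 1.54 Å long (0.90).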